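The forecaster thought at once of polarity. The ketene with the chlorine should be the electron-poor one, and the ketene with the ethyl group should be the electron-richer one.

The step drawn here, read from left to right, is a [2+2] cycloaddition of two ketenes to a 4-alkylidene beta-lactone (the diketene type).

Partner A is `CCC=[C:8]=[O:1]`, which bears O1 and C8, and partner B is `O=[C:3]=[CH:5]Cl`, which bears C3 and C5. Two bonds form, C5-C8 and C3-O1. The drawn product holds a four-membered ring with one ring oxygen, and the chlorine stands on the ring carbon next to the carbonyl carbon.

Which of the two new bonds should move first? The forecaster reasoned that the chlorine would make C3 strongly electrophilic. It reasoned that O1 would be the natural nucleophile of partner A, and it expected C8 to become acylium-like once O1 had donated. It expected C3-O1 to be well advanced at the transition state, while C5-C8 would still be long and only loosely engaged. Over both bonds together, the transition state should stand near the centre of the path.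

How high should the climb be? The forecaster argued that the charge separation would cost energy. It expected the chlorine on one side and the alkyl group on the other to lower the barrier against an unsubstituted pair of ketenes.

How high is the climb, then? The energies need their convention: barriers are counted from the separated molecules; unless something else is named they are given in electronic energy, in the gas phase, at ωB97M-V/def2-TZVP//B3LYP-D3(BJ)/def2-SVP. Between the two ends of the step stands a reaction energy of -34.3 kcal/mol in electronic energy between the separate, relaxed molecules of the two sides at ωB97M-V/def2-TZVP//B3LYP-D3(BJ)/def2-SVP in the gas phase. The climb to the saddle point comes to a barrier in electronic energy above the separated molecules at ωB97M-V/def2-TZVP//B3LYP-D3(BJ)/def2-SVP in the gas phase that comes to 18.1 kcal/mol. The blind forecast of 24.0 kcal/mol for the barrier in electronic energy above the separated molecules at ωB97M-V/def2-TZVP//B3LYP-D3(BJ)/def2-SVP in the gas phase was 5.9 kcal/mol too high.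

Now the geometry of the saddle point, starting with the new carbon-carbon bond. As a yardstick there is a C5-C8 distance of 1.51 Å at the product end of the path, and the optimised saddle point has a C5-C8 distance of 1.82 Å at the transition state. The forecast of 2.45 Å for C5-C8 was 0.63 Å too long.

The carbon-oxygen bond comes next. Here the yardstick is a C3-O1 distance of 1.39 Å at the product end of the path, and the same saddle point has a C3-O1 distance of 2.45 Å at the transition state. For this bond, the forecast of 1.85 Å for C3-O1 was 0.60 Å too short.

Which pair of frontier orbitals stands closer? Partner A has the HOMO of partner A at -6.3 eV at B3LYP-D3(BJ)/def2-SVP and the LUMO of partner A at -1.0 eV at B3LYP-D3(BJ)/def2-SVP. Partner B has the HOMO of partner B at -6.6 eV at B3LYP-D3(BJ)/def2-SVP and the LUMO of partner B at -2.2 eV at B3LYP-D3(BJ)/def2-SVP. The gap from the HOMO of partner A to the LUMO of partner B at B3LYP-D3(BJ)/def2-SVP, 4.1 eV, is smaller than the gap from the HOMO of partner B to the LUMO of partner A at B3LYP-D3(BJ)/def2-SVP, 5.6 eV.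

How does charge move between the two molecules on the way to the saddle point? By bond order is meant the Wiberg bond order in the IAO basis, by charge the IAO charge, at B3LYP-D3(BJ)/def2-SVP. Partner A has taken up 0.33 e of charge at the transition state, and partner B has given up 0.33 e of charge at the transition state. Atom by atom, C5 goes from -0.38 e on C5 at the reactant end of the path to -0.25 e on C5 at the transition state. At C3 the figures run from 0.43 e on C3 at the reactant end of the path to 0.52 e on C3 at the transition state. C8 starts with 0.41 e on C8 at the reactant end of the path and arrives at 0.30 e on C8 at the transition state. O1 starts with -0.30 e on O1 at the reactant end of the path and arrives at -0.48 e on O1 at the transition state. The forecast that O1 would donate and leave C8 acylium-like does not hold: both atoms have gained electron density at the transition state.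

How far have the bonds come at the saddle point? The bond order of C5-C8 at the transition state, 0.51, is larger than that of C3-O1, 0.12. Measured along the way to the product, C5-C8 has covered 51% of the way to its product bond order at the transition state, and C3-O1 has covered 12% of the way to its product bond order. The two old multiple bonds stand at a bond order of 1.28 for C5-C3 and a bond order of 1.55 for C8-O1. On average the two forming bonds stand at 31% of their change in bond order, with a synchronicity of 0.37 at the transition state. The path runs in one stage. The blind forecast that the transition state would be central does not hold: the transition state is early.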